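`CCC[C:1]#[N+:9][S-:8].CC(C)(C)[C:3]#[CH:4]`

A propyl group stands on C1 of `CCC[C:1]#[N+:9][S-:8]`, and a tert-butyl group stands on C3 of `CC(C)(C)[C:3]#[CH:4]`, whose other alkyne carbon, C4, bears a hydrogen. The reaction as drawn is `CCC[C:1]#[N+:9][S-:8].CC(C)(C)[C:3]#[CH:4]>>CCC[c:1]1[n:9][s:8][c:3](C(C)(C)C)[cH:4]1`. As drawn, from left to right, this step is a 1,3-dipolar cycloaddition of a nitrile sulfide to an alkyne. In the nitrile sulfide, C1 is joined by a triple bond to N9, which carries a formal positive charge, and N9 is bonded to S8, which carries a formal negative charge. The three atoms C1, N9 and S8 make an unbranched chain with carbon at one end and sulfur at the other. The propyl group reaches C1 through its methylene end. In the alkyne, C3 and C4 are joined by a triple bond, and C3 is attached to the central carbon of the tert-butyl group, which bears three methyl groups. C3 therefore carries no hydrogen, and C4 is the terminal carbon. No bond breaks in the drawn change. Two bonds form, each from an end of the chain to an alkyne carbon: C1-C4 forms between the propyl-bearing carbon and the hydrogen-bearing carbon, and S8-C3 forms between sulfur and the tert-butyl-bearing carbon. The triple bonds C1-N9 and C4-C3 of the reactants are ring bonds in the product. That product holds a new five-membered ring, running through S8, N9, C1, C4 and C3, and it carries no formal charges. Its two alkyl groups stand on ring carbons separated by C4, and C3 is bonded to sulfur.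

Gas phase, electronic energies, barriers from the separated molecules; the geometries come from B3LYP-D3(BJ)/def2-SVP. From B3LYP-D3(BJ)/def2-SVP to B3LYP-D3(BJ)/def2-TZVP this step's barrier goes from 5.6 kcal/mol to 8.8 kcal/mol: by +3.2 kcal/mol. In its class, 298 steps computed alike, the same change comes to +2.4 kcal/mol in the median and to between +1.8 kcal/mol and +3.4 kcal/mol in eight of ten: this step lies inside that span. For a next step of this class computed alike: add the class's median to the barrier at B3LYP-D3(BJ)/def2-SVP and allow for 1.0 kcal/mol: so near the sum came to the barrier at B3LYP-D3(BJ)/def2-TZVP in eight of ten or more of these steps. For this step too the sum came within the allowance: 8.0 kcal/mol, 0.8 kcal/mol from its barrier at B3LYP-D3(BJ)/def2-TZVP.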